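Look at what the drawing puts on and beside the reacting atoms: `COB(OC)[C@@H:2]1[CH:1]=[CH:3][CH2:5]1>>COB(OC)/[CH:2]=[CH:1]\[CH:3]=[CH2:5]`. The step drawn here, read from left to right, is an electrocyclic ring opening of a cyclobutene. What is the reactant? Its ring holds four carbon atoms, and one of them carries a boron atom. That boron atom has two methoxy groups, each oxygen bonded to boron and to a methyl group: together they make a dimethoxyboryl group.

Which carbon carries this group? It is C2, which also bears one hydrogen and has C1 and C5 as its ring neighbours. With four different groups on it, C2 is a stereocentre as drawn. C1 and C3 are the two alkene carbons of the ring, each with one hydrogen, and C1 stands directly beside the boron-bearing carbon. C5 is the methylene carbon of the ring, with two hydrogens, and it is joined to C3 and to C2. The boron group therefore sits on C2, one end of the bond that breaks, and the other end, C5, has hydrogens as its only substituents.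

What changes across the arrow? C2-C5 breaks, and the ring opens. C2-C1 rises to a double bond. C3-C5 rises to a double bond. C1-C3 drops to a single bond. Does any pair of atoms gain a bond it lacked? None does, as drawn: the remaining changes are changes of bond order among atoms that were already joined. The bond from C2 to boron stands on both sides of the arrow, and the methoxy groups are untouched.

And the product? It is an open-chain diene, its four carbons ending in a new methylene terminus at C5 and in C2, which now bears the boron group and one hydrogen as an alkene carbon. The stereocentre is gone, and the drawing places the boron group and C3 cis across the new C2-C1 double bond.

B3LYP-D3(BJ)/def2-SVP for energies, geometries and harmonic frequencies alike, an ideal gas at 298.15 K and 1 atm; in this class one molecule passes through the saddle point, and barriers count from the reactant at its lowest located minimum. Added here are the changes in zero-point energy and thermal enthalpy and the entropy term, which is minus the temperature times the change in entropy. In electronic energy 27.5 kcal/mol, in free energy 27.3 kcal/mol: this reaction's correction comes to -0.2 kcal/mol. 208 reactions counted for the class: a median correction of -1.8 kcal/mol, four in five between -2.5 kcal/mol and -1.3 kcal/mol; here it lies over that range. Among these reactions a correction of -1.8 kcal/mol brought the electronic barrier to the one in free energy, within a margin of 0.7 kcal/mol, in at least four cases in five. Here: 25.7 kcal/mol with the median correction, 27.3 kcal/mol by the calculation: 1.6 kcal/mol apart, outside the margin.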